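The step as drawn: `CC(C)[N@@H+:4](C[C@H](O)[C@H](c1ccccc1)n1ccc2ccccc21)[C@@:10](Oc1ccccc1)(OC(C)(C)C)[O-:9].[c:3]1([nH:6]cccc1)=[O:7]>>[C@@H](n1ccc2c1cccc2)([C@@H](O)C[N:4]([C@:10](OC(C)(C)C)(Oc1ccccc1)[OH:9])C(C)C)c1ccccc1.[OH:7][c:3]1[n:6]cccc1`.

The forecaster pictured an ammonium proton on N4 and a bare alkoxide at O9 on the same carbon. It reasoned that the pyridone would bridge these two sites. I keep that picture and read the drawing myself. In the substrate N4 carries H4 and the positive charge. O9 carries the negative charge. N4 and O9 are both bonded to C10. In the pyridone H6 is on N6, and O7 is on C3. Two bonds form, O9-H6 and H4-O7. Two bonds break, N4-H4 and N6-H6. As drawn, the step is a proton relay through 2-pyridone which converts a zwitterionic tetrahedral adduct into the neutral form.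

So what is the barrier, and what does the saddle point look like? The forecaster reasoned that the charge-separated adduct should be very poorly stabilised. It reasoned that the alkoxide should be far more basic than the pyridone nitrogen is acidic. The forecaster argued that the ammonium should be a strong acid here. The forecaster expected the neutralisation of charge to give a large driving force. It reasoned that zero-point loss in the two transferring modes should bring the barrier down further. From all this it guessed one figure for the barrier.

The shape came next for the forecaster. It expected the alkoxide to be the strongest driving site. The forecaster expected a pyridonate-like unit with O7 basic enough to pull H4 off N4. The forecaster expected H4 to be in flight at the transition state but nearer nitrogen. It guessed a stretched N4-H4 bond and a longer H4-O7 contact.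

I leave the forecast there and turn to the calculation. Values are gas-phase free energy (298 K, 1 atm, Grimme's treatment of low modes), measured from the minimum on the reactant side, where nothing else is named; at the start of the path the molecules form a single complex. Behind both energies and geometries stands the neural network potential OrbMol v2.

I take the height now. This step has a barrier that comes to 4.4 kcal/mol. The blind guess of 3.0 kcal/mol for the barrier came out 1.4 kcal/mol too low. Beside it I note a 1.4 kcal/mol reaction energy from the first minimum to the last, where the products lie together as one complex. At this level the step is slightly uphill between these minima, so the guess of a large driving force did not hold. The barrier belongs to a single initial conformer.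

Now the bonds, one proton at a time. GFN2-xTB yielded the Wiberg bond orders.

I begin with H6. The reactant has an N6-H6 distance of 1.04 Å at the reactant end. The saddle point shows an N6-H6 bond order of 0.31 at the saddle and N6-H6 at 1.40 Å at the saddle. On the oxygen side of H6, the same picture has an O9-H6 bond order of 0.55 and O9-H6 at 1.12 Å at the transition state. The product has an O9-H6 length of 1.00 Å in the path's last minimum.

Then the heavy atoms. At C10 and C3 the saddle point carries a C10-O9 bond order of 1.13 in the transition structure and an O7-C3 bond order of 1.36.

Now H4, on N4 in the substrate. The reactant has N4-H4 at 1.05 Å at the path's reactant end. The saddle point shows an N4-H4 bond order of 0.65 at the transition state and N4-H4 at 1.13 Å in the transition structure. The forecast of 1.20 Å for N4-H4 ended up 0.07 Å too long.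

One contact remains, on the oxygen side of H4. The product has H4-O7 of length 1.00 Å at the path's product end. The computed saddle point shows an H4-O7 bond order of 0.23 in the transition state and H4-O7 at 1.43 Å at the saddle. The guess of 1.35 Å for H4-O7 came out 0.08 Å too short. The potential was fitted to ωB97M-V in def2-TZVPD. A fit to DFT on like steps lowered the energy of the saddle point by three tenths of a kcal/mol.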